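The reaction as drawn: `FC(F)(F)[C:2]([CH:9]=[CH2:3])=[CH2:6].COC(=O)[C:7](Br)=[CH2:4]>>COC(=O)[C@:7]1(Br)[CH2:6][C:2](C(F)(F)F)=[CH:9][CH2:3][CH2:4]1`. The first molecule is an open-chain diene with two carbon-carbon double bonds, C2 to C6 and C9 to C3. C2 carries the trifluoromethyl group, and C9 carries a hydrogen. C6 and C3 are the methylene ends of the diene, and C6 and C9 each stand right next to the carbon with the trifluoromethyl group. The second molecule is a methyl acrylate with a bromine on its alpha carbon. Here C7 holds the bromine and the methyl ester group, and its double bond runs to the methylene carbon C4, which carries only hydrogens.

C3-C4 forms between two methylene ends, and C6-C7 forms between the remaining methylene end and the carbon with bromine and ester. In the same step, C2-C6, C3-C9 and C4-C7 each drop to a single bond, and C9-C2 rises to a double bond. At the transition state the reacting atoms form a ring of six atoms; the path is endo, with the methoxycarbonyl group as the reference group, and s-cis at that carbonyl group. The product has a new six-membered carbon ring: C7 is a ring carbon bearing bromine and ester, C2 a ring alkene carbon bearing the trifluoromethyl group, and C3, C4 and C6 are ring methylene groups.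

For this reaction's class there is a card (the numbers of one class's reactions, counted together), made from 32 reactions that we computed ourselves; as drawn, each is a Diels-Alder reaction; these reactions all pair itaconic anhydride with a 1-substituted or 2-substituted open-chain diene, or a monosubstituted or 1,1-disubstituted alkene with a 2-substituted one; of each the card counts the path that puts the dienophile's carbonyl group on its double bond endo (under the diene, towards its two inner carbons) and places the carbon that bears it 1,3 to the diene's substituted carbon on the new ring. At ωB97M-V/def2-TZVP//B3LYP-D3(BJ)/def2-SVP in the gas phase, all energies are electronic; a barrier counts from the separated molecules. On the card the middle eight tenths of the barriers run from 14.7 kcal/mol to 19.2 kcal/mol, around a median of 17.0 kcal/mol. As an estimate for a member left out, the median of the others has a mean absolute error of 1.8 kcal/mol; for 59% of the members it lies within two kcal/mol. For this reaction, left out of the count, the card says 17.3 kcal/mol. For this reaction the calculation gives a barrier of 14.7 kcal/mol. That lies at the lower edge of the span of the card's middle eight tenths, within 0.1 kcal/mol of that end. Estimate and calculation lie 2.6 kcal/mol apart, the estimate too high; on the mean the card errs by 1.8 kcal/mol, so this miss is the larger. The card tells the two forming bonds by their length: in each of its reactions the shorter one and the longer one; at the saddle point, the shorter forming bond (C3-C4 here) spans 2.03 Å to 2.13 Å over the card's middle eight tenths, is estimated at 2.09 Å and calculated at 2.10 Å; the longer forming bond (C6-C7 here) spans 2.41 Å to 2.57 Å over the card's middle eight tenths, is estimated at 2.48 Å and calculated at 2.48 Å.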